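`O=[C:5]1NN[C:2](=[CH2:1])[NH:6]1`

Start with what you can read straight off the drawing. You have a five-membered ring in which two neighbouring nitrogens, each bearing a hydrogen, link C2 to C5. C2 carries the exocyclic methylene end C1, and C5 carries the carbonyl oxygen. N6, also bearing a hydrogen, closes the ring between C2 and C5. Here is the step as drawn: `O=[C:5]1NN[C:2](=[CH2:1])[NH:6]1>>[H]/[N:6]=[C:2]1/NN[C:5](=O)[CH2:1]1`. What has to change? C1-C5 forms and C5-N6 breaks, while C2-N6 rises to a double bond and C1-C2 drops to a single bond. The ring stays five-membered, but C1 takes the place of N6 in it, and N6 ends up outside the ring on C2. At the transition state the reacting atoms C1, C2, N6 and C5 form a ring of four atoms.

What would you predict from that alone? The forecaster reasoned that C1 would be nucleophilic and that C5 would be electrophilic. It expected C1 to attack C5 and tetrahedral character to build up at C5. Only afterwards should C5-N6 lengthen and break. The forecaster concluded that C1-C5 would change ahead of C5-N6. It pictured a path in two stages, with one transition state between a bond-forming phase and a bond-breaking phase. The four-membered arrangement should push the barrier high, and so should the cost of making a new carbon-carbon bond at C5 with no outside acid or base to help. The forecaster judged the step roughly thermoneutral, so the transition state should be neither early nor late but central.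

Now let us walk along the path. The level is B3LYP-D3(BJ)/def2-SVP in the gas phase and the energies are given in electronic energy, unless something else is named; a barrier is counted from the minimum at the reactant end of the path. By bond order is meant the Wiberg bond order in the IAO basis, by charge the IAO charge. Keep your eye on C1-C5 and C5-N6: at 1% of the stretch of the path in which the bonds change the electronic energy at B3LYP-D3(BJ)/def2-SVP in the gas phase is 34.9 kcal/mol above the minimum at the reactant end of the path, with C1-C5 at 2.86 Å (bond order 0.02), C5-N6 at 1.44 Å (0.98).

Where does the transition state lie? The transition state lies at 55% of the stretch of the path in which the bonds change. The blind forecast that the transition state would be central holds: judged by how far the bond changes have come at the transition state, 51% on average (under 40% early, over 60% late), the transition state is central; the per cent of the stretch says where it lies on the way, which is another measure.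

How high is that climb? The calculation gives a barrier of 93.9 kcal/mol in electronic energy above the minimum at the reactant end of the path at ωB97M-V/def2-TZVP//B3LYP-D3(BJ)/def2-SVP in the gas phase. Beside it stands a barrier of 95.4 kcal/mol in electronic energy above the minimum at the reactant end of the path at B3LYP-D3(BJ)/def2-SVP in the gas phase. The blind forecast of 42.0 kcal/mol for the barrier in electronic energy above the minimum at the reactant end of the path at B3LYP-D3(BJ)/def2-SVP in the gas phase lies 53.4 kcal/mol under the calculated value.

Do C1-C5 and C5-N6 change together or one after the other? The blind forecast that C1-C5 would change before C5-N6 along the path does not hold: along the path C1-C5 lags behind C5-N6. Here are the two marks to compare: C5-N6 is half changed at 37% of the stretch of the path in which the bonds change, and C1-C5 is half changed at 69% of that stretch. At the transition state, C1-C5 is less advanced than C5-N6. The blind forecast that the path would run in two stages does not hold: along the path the bonds change in one stage.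

Now look again at C1-C5 and C5-N6: at 75% of the stretch of the path in which the bonds change the electronic energy at B3LYP-D3(BJ)/def2-SVP in the gas phase is 77.7 kcal/mol above the minimum at the reactant end of the path, with C1-C5 at 2.04 Å (bond order 0.57), C5-N6 at 2.51 Å (0.09). At 75% of that stretch the path is not yet at its end: the energy there lies 74.4 kcal/mol above the minimum at the product end of the path. For the step as a whole the calculation has a reaction energy of 3.3 kcal/mol in electronic energy between the minima at the two ends of the path at B3LYP-D3(BJ)/def2-SVP in the gas phase.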